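The forecaster saw the structures, the bonds that change and the medium, and it saw no number of the calculation. The reaction before it was this: `Cc1cc(-c2c(Cl)c[n:4]cc2OC(F)F)cc2c1NC(=O)C2.CNC(=O)[CH2:9][Cl:8]>>CNC(=O)[CH2:9][n+:4]1cc(Cl)c(-c2cc(C)c3c(c2)CC(=O)N3)c(OC(F)F)c1.[Cl-:8]`.

The left-hand partner, the substrate, has N4 in a pyridine ring. The right-hand partner, the chloroacetamide, has C9 between an amide carbonyl and Cl8. N4-C9 forms and C9-Cl8 breaks. In the product N4 bears C9 and a formal positive charge, and Cl8 stands alone as chloride.

The step is a halide displacement at carbon by the ring nitrogen of a pyridine-type ring.

How high should the barrier be? The forecaster reasoned that two neutral partners would become a pyridinium cation and a chloride anion, and that this separation of charge would find no outside relief. It expected the chlorine and the difluoromethoxy group on the ring to make N4 a poor nucleophile, which should raise the barrier. It also expected the amide carbonyl to activate C9. It reasoned that the amide hydrogen would lean toward the departing chloride and give the main help available. It judged that these two effects would outweigh the poor nucleophile.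

How long should the two changing bonds be at the saddle point? The forecaster reasoned that the leaving chloride would need a strong stretch of C9-Cl8 to build ionic character. It expected N4-C9 to stand somewhat beyond the length of the final bond. It thought the activated carbon and the amide hydrogen would keep the transition state from being extremely late.

Now to the calculation. The neural network potential OrbMol v2 supplied the geometries and energies. Numbers mean gas-phase free energy (298 K, 1 atm, Grimme's treatment of low modes), measured from the partners' complex, save where noted.

The climb comes out as a 40.2 kcal/mol barrier. The blind guess of 26.0 kcal/mol for the barrier was 14.2 kcal/mol too low. The barrier comes from a single starting conformer.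

What does the transition state look like in terms of electrons? The charges and the Wiberg bond orders were computed with GFN2-xTB. Between the two partners, the substrate has given up charge at the transition state, and the chloroacetamide has taken up charge at the transition state. The two changing bonds carry an N4-C9 bond order of 0.39 in the transition structure and a C9-Cl8 bond order of 0.48.

That leaves the lengths. The optimised structures place N4-C9 at 1.48 Å at the end of the path, and beside it stands N4-C9 at 1.93 Å at the saddle. The guess of 2.00 Å for N4-C9 lay 0.07 Å too long.

For the bond to chlorine, the computed picture has C9-Cl8 of length 1.79 Å at the reactant end of the path, and next to it C9-Cl8 at 2.35 Å at the saddle. The guess of 2.33 Å for C9-Cl8 was 0.02 Å too short. The potential stands in for ωB97M-V in def2-TZVPD.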